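`[Rh+2:6]<-1<-2<-3<-4(<-[cH]5[cH]1[cH]4[cH-]2[cH]35)([O:2]C(=[O:5])C(C)(C)C)<-[n:1]1c(nc2-c(n1-c1ccccc1)cc(c(OC)c2)=O)-c1cccc[cH:4]1`

The organic partner is a benzotriazinone carrying a methoxy group and a ring carbonyl on its fused carbon ring, a phenyl on the ring nitrogen next to N1, and a second phenyl on the ring carbon beside N1, and it sits on rhodium through N1. Here is the step: `[Rh+2:6]<-1<-2<-3<-4(<-[cH]5[cH]1[cH]4[cH-]2[cH]35)([O:2]C(=[O:5])C(C)(C)C)<-[n:1]1c(nc2-c(n1-c1ccccc1)cc(c(OC)c2)=O)-c1cccc[cH:4]1>>[Rh+2:6]<-1<-2<-3<-4<-5(<-[cH]6[cH-]5[cH]4[cH]3[cH]62)([c:4]2ccccc2-c2nc3cc(c(=O)cc-3n([n:1]21)-c1ccccc1)OC)<-[O:2]=C(C(C)(C)C)[OH:5]`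

As drawn, the step is a metalation of an aromatic carbon by rhodium, with the proton passed to a bound carboxylate. Now the metal: the ligands on Rh6 at the start include cyclopentadienyl and pivalate, and N1 of the partner is on it too. The neural network potential OrbMol v2 supplied both geometries and energies. Next, the atoms that move: in the drawing Rh6-C4 and H4-O5 form while C4-H4 breaks. C4 belongs to the second phenyl, one position along from the carbon that joins that phenyl to the triazine ring, and H4 sits on C4. O2 is the pivalate oxygen on the metal, and O5 is the pivalate oxygen off it. After the step, Rh6, N1 and C4 all lie in one new ring, and pivalic acid stays on the metal through O2. The whole is a singly charged cation, computed without a counterion.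

The drawing leaves some things open, so here are my questions. Is C4 already near the metal before anything happens? It is not drawn, but at the start C4 is in contact with Rh6. How far does it travel? Rh6-C4 is 2.48 Å at the outset, 2.21 Å at the top and 2.02 Å at the finish. How far along is the hydrogen transfer at the top? C4-H4 is 1.08 Å at the outset and 1.26 Å at the top. And after that? H4-O5 moves from 1.43 Å at the top to 0.98 Å at the finish. Does H4 travel in line between C4 and O5? At the top the angle C4-H4-O5 comes to 162°. Does O2 keep its hold on the metal throughout? Rh6-O2 moves from 2.03 Å at the outset to 2.06 Å at the top and to 2.14 Å at the finish. What does the new ring do at its metal corner? The angle N1-Rh6-C4 moves from 77° at the top to 78° at the finish. And how does the pivalate sit against C4? The angle O2-Rh6-C4 is 101° at the top.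

On to the energies. OrbMol v2 aims to copy ωB97M-V/def2-TZVPD, and a small network taught at this level on like steps corrected its electronic energies. One caveat for my notes: zero-point energy is left out of the electronic energies, while a hydrogen moves in this step. The zero is the starting minimum, in gas-phase electronic energy. On that scale the step costs a 7.7 kcal/mol barrier. A single starting conformer stands behind the barrier. Does that count the earlier work on the pivalate? Opening the carboxylate chelate comes before this step and is not in the barrier. And where does the step land? The step ends 13.2 kcal/mol below its start. That leaves 20.9 kcal/mol for the reverse step.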